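`C[C:7](=O)[O:4]/[C:2](C)=[CH:1]\[C:8](C)=[N:9]\c1ccco1`

The structures as drawn set out the whole problem. C2 bears a methyl group and the oxygen O4, and O4 carries an acetyl group whose carbonyl carbon is C7. C2 is double-bonded to C1, and C1 leads to C8, which bears a second methyl group and is double-bonded to the nitrogen N9. A furan ring sits on N9. The chain from O4 through C2, C1 and C8 to N9 holds five atoms. In full, the reaction is `C[C:7](=O)[O:4]/[C:2](C)=[CH:1]\[C:8](C)=[N:9]\c1ccco1>>C[C:7](=O)[N:9](c1ccco1)/[C:8](C)=[CH:1]\[C:2](C)=[O:4]`. As drawn, from left to right, this step is a 1,5-shift of an acyl group from oxygen to nitrogen. The bond N9-C7 forms, and O4-C7 breaks. C2-O4 rises to a double bond, C8-C1 rises to a double bond, N9-C8 drops to a single bond and C1-C2 drops to a single bond.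

The forecaster reasoned that the imine nitrogen would be a weak attacker and the ester carbonyl a moderate target. It argued that bond changes at a carbonyl carbon would be costly with no proton relay at hand. It expected the preorganised chain and a leaving oxygen collapsing to a ketone to ease that cost only in part. For the overall energy, the forecaster argued that an enol ester and an imine would be high-energy starting groups. It expected the new ketone and the amide-type nitrogen to be much more stable.

How high is the climb? Barriers are counted from the reactant at its lowest located minimum; unless something else is named they are given in electronic energy, in the gas phase, at ωB97M-V/def2-TZVP//B3LYP-D3(BJ)/def2-SVP. The calculation arrives at a barrier in electronic energy above the reactant at its lowest located minimum at ωB97M-V/def2-TZVP//B3LYP-D3(BJ)/def2-SVP in the gas phase that comes to 9.4 kcal/mol. The blind forecast of 27.0 kcal/mol for the barrier in electronic energy above the reactant at its lowest located minimum at ωB97M-V/def2-TZVP//B3LYP-D3(BJ)/def2-SVP in the gas phase was 17.6 kcal/mol too high.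

The path has a starting point of its own, which gives a barrier in electronic energy above the minimum at the reactant end of the path at ωB97M-V/def2-TZVP//B3LYP-D3(BJ)/def2-SVP in the gas phase that comes to 9.4 kcal/mol.

Other levels can be applied to the same structures. On the geometries optimised at B3LYP-D3(BJ)/def2-SVP, the saddle point's and those of the minima on both sides, the barrier in electronic energy above the reactant at its lowest located minimum in the gas phase comes to 10.4 kcal/mol at B3LYP-D3(BJ)/def2-SVP, 12.2 kcal/mol at B3LYP/6-31G(d), 10.9 kcal/mol at B3LYP-D3(BJ)/6-31G(d), 9.3 kcal/mol at ωB97X-D/6-311+G(d,p) and 9.4 kcal/mol at ωB97M-V/def2-TZVP. Set against B3LYP-D3(BJ)/def2-SVP, B3LYP/6-31G(d)//B3LYP-D3(BJ)/def2-SVP raises the barrier, counted from the reactant at its lowest located minimum, by 1.9 kcal/mol, both in electronic energy in the gas phase. Likewise, set against B3LYP-D3(BJ)/def2-SVP, B3LYP-D3(BJ)/6-31G(d)//B3LYP-D3(BJ)/def2-SVP moves the barrier, counted from the reactant at its lowest located minimum, by 0.6 kcal/mol, which counts as about the same, both in electronic energy in the gas phase.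

Continuum solvent models come last. Going from the gas phase to a conductor-like polarizable continuum model of acetonitrile at B3LYP-D3(BJ)/def2-SVP, in electronic energy, moves the barrier, counted from the reactant at its lowest located minimum, by 0.8 kcal/mol, which counts as about the same. In the same way, going from the gas phase to the SMD (solvation model based on density) continuum model of acetonitrile at B3LYP-D3(BJ)/def2-SVP, in electronic energy, moves the barrier, counted from the reactant at its lowest located minimum, by 0.8 kcal/mol, which counts as about the same. A second solvent completes the set. Going from the gas phase to a conductor-like polarizable continuum model of toluene at B3LYP-D3(BJ)/def2-SVP, in electronic energy, moves the barrier, counted from the reactant at its lowest located minimum, by 0.4 kcal/mol, which counts as about the same. Likewise, going from the gas phase to the SMD (solvation model based on density) continuum model of toluene at B3LYP-D3(BJ)/def2-SVP, in electronic energy, moves the barrier, counted from the reactant at its lowest located minimum, by 0.7 kcal/mol, which counts as about the same.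

The step ends with a reaction energy of -5.4 kcal/mol in electronic energy between the minima at the two ends of the path at ωB97M-V/def2-TZVP//B3LYP-D3(BJ)/def2-SVP in the gas phase. The path also carries a reaction energy of -2.8 kcal/mol in electronic energy between the minima at the two ends of the path at B3LYP-D3(BJ)/def2-SVP in the gas phase. The calculation adds a reaction energy of -7.9 kcal/mol in electronic energy between the separate, relaxed molecules of the two sides at ωB97M-V/def2-TZVP//B3LYP-D3(BJ)/def2-SVP in the gas phase. The blind forecast of -21.0 kcal/mol for the reaction energy in electronic energy between the separate, relaxed molecules of the two sides at ωB97M-V/def2-TZVP//B3LYP-D3(BJ)/def2-SVP in the gas phase was 13.1 kcal/mol too low.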